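Two bonds have to be made in `c1ccc([C:4]#[N+:3][S-:9])cc1.CO[C:1](C)=[CH2:7]>>CO[C@@:1]1(C)[S:9][N:3]=[C:4](c2ccccc2)[CH2:7]1`: C4-C7 and S9-C1. Does anything have to break? No atom pair that is joined on the left comes apart on the right. C7-C1 drops to a single bond. C4-N3, drawn triple on the left, is drawn double on the right.

What do you end up with? Walk round the product with me: S9, N3, C4, C7, C1 and back to S9, a ring of five atoms, with the phenyl group on C4 and the methoxy and methyl groups on C1.

As drawn, from left to right, this step is a 1,3-dipolar cycloaddition of a nitrile sulfide to an alkene.

Where do the structures for the energies come from? The saddle point and the minima on both sides were optimised at B3LYP-D3(BJ)/def2-SVP, and every other level you meet in this case is a single point on those geometries. So ask yourself two things. How high is the barrier at each level? And how far does each of the other levels stand from the geometry's own?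

For everything that comes next, unless the sentence names something else, read every energy as electronic energy at B3LYP-D3(BJ)/def2-SVP in the gas phase and every barrier as measured from the separated molecules. The calculation assigns the step a barrier that comes to 5.9 kcal/mol in electronic energy above the separated molecules at B3LYP-D3(BJ)/def2-SVP in the gas phase.

Now keep the geometries and change the level. The first single point brings a barrier that comes to 15.1 kcal/mol in electronic energy above the separated molecules at B3LYP/6-31G(d)//B3LYP-D3(BJ)/def2-SVP in the gas phase. Next, a different functional on that basis set gives you a barrier that comes to 10.3 kcal/mol in electronic energy above the separated molecules at M06-2X/6-31G(d)//B3LYP-D3(BJ)/def2-SVP in the gas phase. Finally, a change of both functional and basis set brings a barrier that comes to 13.1 kcal/mol in electronic energy above the separated molecules at ωB97X-D/def2-TZVP//B3LYP-D3(BJ)/def2-SVP in the gas phase.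

What about the two ends of the path? The geometry's own level assigns the step a -41.0 kcal/mol reaction energy in electronic energy between the separate, relaxed molecules of the two sides at B3LYP-D3(BJ)/def2-SVP in the gas phase. The first single point returns a -31.3 kcal/mol reaction energy in electronic energy between the separate, relaxed molecules of the two sides at B3LYP/6-31G(d)//B3LYP-D3(BJ)/def2-SVP in the gas phase. The second returns a -46.1 kcal/mol reaction energy in electronic energy between the separate, relaxed molecules of the two sides at M06-2X/6-31G(d)//B3LYP-D3(BJ)/def2-SVP in the gas phase. The third returns a -43.9 kcal/mol reaction energy in electronic energy between the separate, relaxed molecules of the two sides at ωB97X-D/def2-TZVP//B3LYP-D3(BJ)/def2-SVP in the gas phase.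

Back to the barrier, then, and to the second question, with the levels in the order you have just heard them. From B3LYP-D3(BJ)/def2-SVP to B3LYP/6-31G(d)//B3LYP-D3(BJ)/def2-SVP the barrier, counted from the separated molecules, rises by 9.2 kcal/mol; both barriers are in electronic energy in the gas phase. Next, from B3LYP-D3(BJ)/def2-SVP to M06-2X/6-31G(d)//B3LYP-D3(BJ)/def2-SVP the barrier, counted from the separated molecules, rises by 4.4 kcal/mol; both barriers are in electronic energy in the gas phase. And finally, from B3LYP-D3(BJ)/def2-SVP to ωB97X-D/def2-TZVP//B3LYP-D3(BJ)/def2-SVP the barrier, counted from the separated molecules, rises by 7.2 kcal/mol; both barriers are in electronic energy in the gas phase.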